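In `C[c:8]1[n:7][cH:5][cH:6][n:11][n:9]1.CC(C)C[CH:4]=[CH2:10]>>CC(C)C[C@@H:4]1[C@:8]2(C)[N:7]=[CH:5][C@@H:6]([N:11]=[N:9]2)[CH2:10]1`, C8 carries the methyl group and stands between the ring nitrogens N7 and N9. C6, across the ring from C8, carries a hydrogen and stands between C5 and N11. C5 carries a hydrogen as well, and N9 and N11 are neighbours. The ring has six members, three of them nitrogen atoms. In the alkene, C4 carries the isobutyl group, and C10 is the methylene end.

As drawn, from left to right, this step is a Diels-Alder reaction of an azine with an alkene.

Two bonds form as drawn: C8-C4 and C6-C10. The carbon with the methyl group thus meets the alkene carbon with the isobutyl group, and the ring carbon with a hydrogen meets the methylene end. C4-C10 drops to a single bond. N9-N11 rises to a double bond. N7-C5 rises to a double bond. C8-N9 drops to a single bond. C8-N7 drops to a single bond. N11-C6 drops to a single bond. C5-C6 drops to a single bond. In the product, a bridge of N9 and N11 links C8 and C6, another bridge of C4 and C10 links them too, and N7 and C5 make up the remaining one.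

Now come the energies and the bond orders along the computed path. Unless something else is named, an energy here is an electronic energy at B3LYP-D3(BJ)/def2-SVP in the gas phase, and a barrier is counted from the complex of the two partners. By bond order is meant the Wiberg bond order in the IAO basis, by charge the IAO charge.

Take the atom pairs C8 with C4 and C6 with C10. In the calculation, 24% into the stretch of the path in which the bonds change, the electronic energy at B3LYP-D3(BJ)/def2-SVP in the gas phase stands at 15.9 kcal/mol above the complex of the two partners; C8-C4 is 2.48 Å long (bond order 0.11), C6-C10 is 2.38 Å long (0.14).

Where along the stretch does the transition state lie? The transition state comes at 53% of the stretch of the path in which the bonds change.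

How high does the energy stand at that saddle point? The calculation gives a barrier of 22.4 kcal/mol in electronic energy above the complex of the two partners at B3LYP-D3(BJ)/def2-SVP in the gas phase. Beside it stands a barrier of 24.4 kcal/mol in electronic energy above the complex of the two partners at ωB97M-V/def2-TZVP//B3LYP-D3(BJ)/def2-SVP in the gas phase.

How far have the two forming bonds come at the transition state, going by their bond orders? The two forming bonds have made 43% of their change in bond order at the transition state, on average: by that measure (under 40% early, over 60% late) it is central; where it lies on the way, in per cent of the stretch, is another measure. Along the path the bonds change in one stage.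

What do the atom pairs C8 with C4 and C6 with C10 show on the other side of the transition state? 76% into the stretch of the path in which the bonds change, the electronic energy at B3LYP-D3(BJ)/def2-SVP in the gas phase stands at 14.0 kcal/mol above the complex of the two partners; C8-C4 is 2.01 Å long (bond order 0.64), C6-C10 is 1.80 Å long (0.77). The point at 76% of that stretch is not the path's end: its energy stands 22.4 kcal/mol above the minimum at the product end of the path. The computed step has a reaction energy in electronic energy between the minima at the two ends of the path at B3LYP-D3(BJ)/def2-SVP in the gas phase that comes to -8.4 kcal/mol. B3LYP-D3(BJ)/def2-SVP puts this step's reaction energy too high: on the same geometries ωB97M-V/def2-TZVP gives -14.1 kcal/mol.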